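A: Let us read `C=[C:4]1[O:6][C:5]1(N)[N:7](C)O` as drawn. A three-membered ring holds C4, O6 and C5. C4 carries a methylene group by a double bond that points out of the ring. C5 carries an amino group and N7, and N7 itself bears a methyl group and a hydroxyl group.

B: And the product, `C=[C:4]([C:5](N)=[O:6])[N:7](C)O`?

A: It has no ring. There C5 is a carbonyl carbon with the amino group on it, so an amide group has appeared. N7 sits on C4, which keeps its methylene group.

B: So which bonds change between the two drawings?

A: N7-C5 breaks and C4-O6 breaks. N7-C4 forms. C5-O6 rises to a double bond. The bond between C4 and C5 is kept on both sides, and the nitrogen group is found on one of its carbons in the reactant and on the other in the product.

B: Then the reacting atoms are C4, C5, O6 and N7, and they close a ring of four atoms at the saddle point. How far apart are they there?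

A: The calculated geometry has lengths of 1.63 Å for N7-C5 and 2.19 Å for C4-O6 and 2.26 Å for N7-C4 at the transition state.

B: Distances alone do not tell me how much bonding is left. What measure do you use?

A: One remark on the measure: charges are IAO charges and bond orders are Wiberg bond orders in the IAO basis, at B3LYP-D3(BJ)/def2-SVP on the data set's geometries.

B: Good. Of the two bonds that break, which holds how much?

A: For that pair the calculation gives a clear answer: the bond order of C4-O6 at the transition state, 0.31, is smaller than that of N7-C5, 0.64. On the oxygen side we also find C5-O6 with a bond order of 1.24 at the transition state.

B: And as a share of each bond's own change?

A: For the ring bond to oxygen, C4-O6 has made 74% of its change in bond order. For the nitrogen's old bond, N7-C5 has made 36% of its change in bond order, and for its new one, N7-C4 has made 31% of its change in bond order.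

B: How does the opening of the ring compare with the nitrogen's new bond?

A: C4-O6 is further along than N7-C4 at the transition state. At the transition state, N7-C5 is less advanced than C4-O6.

B: With the oxygen bound mainly to C5 there, where does the charge sit?

A: The calculation puts a charge of -0.58 e on O6 at the transition state, beside a charge of 0.44 e on C5. Across the opened bond it finds a charge of 0.21 e on C4, and the nitrogen has a charge of -0.09 e on N7.

B: Which side does the saddle point look like, then?

A: Over the changing bonds, on average the three forming and breaking bonds stand at 47% of their change in bond order, and the transition state is central.

B: Now the energies. What is the convention?

A: For everything that comes now, the level is B3LYP-D3/TZVP in the gas phase and the energies are given in electronic energy, unless something else is named; a barrier is counted from the reactant as the data set optimised it on its own. The RGD1 data set reports no path followed from this saddle point at a DFT level; it assigned the saddle point to this reaction with a trained classifier; the energies, at B3LYP-D3/TZVP, are the set's own, and the bond orders and charges are ours, at B3LYP-D3(BJ)/def2-SVP on the set's geometries. The data set lists this step in the opposite direction: the side told here as the reactant is the one that it lists as the product, and the barrier told here is counted from the data set's own energies of the saddle point and of that side.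

B: How high is the climb?

A: The calculation gives a 56.5 kcal/mol barrier in electronic energy at B3LYP-D3/TZVP in the gas phase (above the reactant as the data set optimised it on its own).

B: And how do the ring and the open amide compare?

A: The calculation gives a reaction energy in electronic energy at B3LYP-D3/TZVP in the gas phase (between the molecules of the two sides, each as the data set optimised it on its own) that comes to -45.2 kcal/mol.

B: What does the way back cost?

A: For the back reaction the calculation gives a 101.7 kcal/mol reverse barrier in electronic energy at B3LYP-D3/TZVP in the gas phase (above the product as the data set optimised it on its own).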